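Three bonds to keep track of in `C[N+:4](C)([CH2:9][CH3:3])[CH-:7]CC#N>>[CH2:3]=[CH2:9].C[N:4](C)[CH2:7]CC#N`: H3-C7 forms, H3-C3 breaks, C9-N4 breaks. Starting material with its labels: `C[N+:4](C)([CH2:9][CH3:3])[CH-:7]CC#N`. N4 carries the formal plus charge and holds two methyl groups, the ethyl group through C9, and C7. C7 carries the formal minus charge and bears one hydrogen and a cyanomethyl group. H3 is bonded to C3, the terminal carbon of the ethyl group, and C3 is bonded to C9. The atoms taking part run C7, N4, C9, C3, H3. So the hydrogen moves between two carbons, C3 and C7, while the nitrogen loses C9.

On the product side, C3-C9 rises to a double bond in `[CH2:3]=[CH2:9]`, and N4 ends up as a neutral amine nitrogen in `C[N:4](C)[CH2:7]CC#N`, with the former H3 now on C7. The two methyl groups on N4 and the cyanomethyl group on C7 appear unchanged in the amine. Both products are drawn neutral. The step drawn here, read from left to right, is an alpha',beta elimination of a free ammonium ylide over five centres, the ylide carbon taking the beta hydrogen, giving an alkene and a tertiary amine.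

Open for me: where the transition state lies, how high the climb is, and how the bonds move relative to each other. Housekeeping for these notes: energies are given in electronic energy at B3LYP-D3(BJ)/def2-SVP in the gas phase, unless something else is named, and a barrier is counted from the minimum at the reactant end of the path. By bond order is meant the Wiberg bond order in the IAO basis.

Where does the transition state lie? The transition state lies at 38% of the stretch of the path in which the bonds change. The atoms to look at there are H3 with its two carbons, C3 and C7, and the pair C9 and N4. 38% into the stretch of the path in which the bonds change, the electronic energy at B3LYP-D3(BJ)/def2-SVP in the gas phase stands at 10.3 kcal/mol above the minimum at the reactant end of the path; H3-C7 is 1.81 Å long (bond order 0.21), H3-C3 is 1.18 Å long (0.73), C9-N4 is 1.90 Å long (0.56).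

How high is the step? The climb comes out as a barrier in electronic energy above the minimum at the reactant end of the path at B3LYP-D3(BJ)/def2-SVP in the gas phase that comes to 10.3 kcal/mol. Beside it stands a barrier in electronic energy above the minimum at the reactant end of the path at ωB97M-V/def2-TZVP//B3LYP-D3(BJ)/def2-SVP in the gas phase that comes to 18.0 kcal/mol.

How far have the changing bonds come at the transition state? The three forming and breaking bonds have made 27% of their change in bond order at the transition state, on average: by that measure (under 40% early, over 60% late) it is early; where it lies on the way, in per cent of the stretch, is another measure.

Do H3-C3 and H3-C7 change together, or one after the other? Along the path H3-C3 and H3-C7 change together. H3-C3 and H3-C7 are about equally far along at the transition state. For the two bonds at H3, H3-C3 reaches half of its change at 53% of the stretch of the path in which the bonds change, and H3-C7 reaches half of its change at 53% of that stretch.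

And C9-N4, the bond between N4 and the ethyl group: where does it stand at the transition state? At the transition state, H3-C7 is less advanced than C9-N4, and at the transition state, C9-N4 is further along than H3-C3. Its own mark: C9-N4 reaches half of its change at 46% of the stretch of the path in which the bonds change. Along the path the bonds change in one stage.

Back to the same three labels, H3-C7, H3-C3 and C9-N4. 99% into the stretch of the path in which the bonds change, the electronic energy at B3LYP-D3(BJ)/def2-SVP in the gas phase stands at 26.1 kcal/mol below the minimum at the reactant end of the path; H3-C7 is 1.11 Å long (bond order 0.89), H3-C3 is 2.16 Å long (0.03), C9-N4 is 2.47 Å long (0.08). The point at 99% of that stretch is not the path's end: its energy stands 8.9 kcal/mol above the minimum at the product end of the path. The calculation gives a reaction energy of -35.0 kcal/mol in electronic energy between the minima at the two ends of the path at B3LYP-D3(BJ)/def2-SVP in the gas phase.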